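Every bond stays in place across this step, and both ends carry one and the same drawing. Here is the molecule: `[cH:8]1cc(c[cH:7][c:6]1-[n:5]1cc[c:10]([c:3]1-[c:12]1[cH:4]cc(c[c:11]1[CH3:9])C(=O)N)C[CH2:1]C(=O)O)-n1ccnc1`. OrbMol v2 (a neural network potential) gave both geometries and energies. The part that moves is C12-C3, the single bond joining a benzene ring to a pyrrole. The motion is a turn about the bond linking two aromatic rings, through the plane. Of the four atoms beside the axis, C11 bears a methyl group, C4 bears a hydrogen, C10 bears a methylene carbon and N5 bears an aryl ring. Now follow those groups outward. The aryl ring on N5 is a benzene that carries an imidazole, attached through a ring nitrogen, opposite C6. The methylene on C10 leads to a second methylene, which holds H1 and ends in a carboxylic acid. On the other ring, a primary amide sits opposite C12. The two pyrrole carbons between C10 and N5 carry only hydrogens. H9 belongs to the methyl on C11, H4 sits on C4, and C7 is a ring carbon beside C6.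

My questions before looking at any numbers: which atoms have to pass each other? How far do the ring planes actually come together at the top? Does the aryl ring on N5 stay still meanwhile? And what does the whole passage cost?

In the flat form C11 lines up with N5, and C4 with C10. At each of the three points I want the same things, starting with the ring planes. At the saddle point the angle between the two ring planes comes to 20°; it is about 65° before the turn and about 65° after the turn. The torsion C11-C12-C3-C10 measures 168° in the transition state. Next, the bond itself and the angle at C3. Before the turn C12-C3 is 1.48 Å, at the saddle point 1.50 Å, after the turn 1.48 Å. The angle C12-C3-N5 is 124° before the turn, 126° at the saddle point and 123° after the turn. Then the contacts between the two sides. At the saddle point, where C11 meets N5, H9···C7 is down to 2.48 Å. Where C4 passes C10, H4···H1 closes to 2.02 Å in the transition structure. A turn about N5-C6 comes with the motion.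

Energies last. The scale is gas-phase electronic energy, from the first minimum, if nothing else is said. The passage has to clear a barrier of 24.7 kcal/mol in electronic energy. The barrier is that of one starting conformer. The same passage costs 26.8 kcal/mol as the free energy of activation at 298 K (low modes after Grimme). The potential was built to copy ωB97M-V in def2-TZVPD. End minus start comes to 0.6 kcal/mol in electronic energy, and the two count as level. The free energy of the step at 298 K comes to 0.8 kcal/mol. The passage with C11 facing C10 was not computed.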